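In the reactant `O=[C:7]1[C@@H:8]2C[C@@H](c3ccncc3)[C@@H:2]([CH:9]=[CH:1]2)[O:6]1`, the carbonyl carbon C7 stands on the bridgehead C8 and the ring oxygen O6 on the bridgehead C2, and the carbon next to C2 carries a pyridine ring, joined through the ring carbon opposite its nitrogen. The products as drawn are `O=[C:7]=[O:6]` and `c1cc([C@@H]2C[CH:8]=[CH:1][CH:9]=[CH:2]2)ccn1`. As drawn, from left to right, this step is a retro-Diels-Alder loss of carbon dioxide from the bicyclic adduct of a 2-pyrone and an alkene. Each bridgehead carbon, C8 and C2, bears one hydrogen, and three bridges of two atoms each join the two: the lactone unit of C7 and O6, the alkene unit of C1 and C9, and a saturated unit of a methylene carbon and the pyridine-bearing carbon. Any two of these bridges close a six-membered ring with the bridgeheads. The methylene carbon stands on C8, and the pyridine-bearing carbon stands on C2. Two bonds break: C8-C7 and C2-O6. The bridge of C7 and O6 departs with the carbonyl oxygen as carbon dioxide, in which O6-C7 rises to a double bond. In the six-membered carbocycle of the second product, a conjugated cyclohexadiene, C8-C1 rises to a double bond, C9-C2 rises to a double bond, and C1-C9 drops to a single bond. C8 and C2 are now alkene carbons, each with one hydrogen. The geometries come from B3LYP-D3(BJ)/def2-SVP; the barriers, electronic energies in the gas phase, count from the reactant at its lowest located minimum. This step's barrier is 39.5 kcal/mol at M06-2X/def2-TZVP and 38.8 kcal/mol at ωB97M-V/def2-TZVP: it moves by -0.7 kcal/mol. Among the 244 steps of its class computed alike the median move is -0.5 kcal/mol; between -0.7 kcal/mol and -0.2 kcal/mol lie eight of ten: this step lies at the lower edge of that span. What to allow for on a next step of this class computed alike: 0.3 kcal/mol around the barrier at M06-2X/def2-TZVP with the class's median added, as in eight of ten or more of these steps. If nothing is added, this step's barrier at M06-2X/def2-TZVP is 0.7 kcal/mol off the one at ωB97M-V/def2-TZVP; the class's median added gives a sum of 39.0 kcal/mol, 0.2 kcal/mol away: within the allowance. This step is itself among the 244 steps counted.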